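How high is the barrier for this step, and what do the two changing bonds look like at the transition state?

On seeing `O=C(O)c1cn(C2CC2)c2c(OC)c(N3CCN(CC3)[C@H](Cn3[c:8](nc([N+](=O)[O-])c3)[Cl:4])O)c(F)cc2c1=O.C1C[NH:2]CC1>>c12cc(c(N3CCN([C@@H](O)Cn4[c:8](nc(c4)[N+]([O-])=O)[NH+:2]4CCCC4)CC3)c(OC)c2n(cc(c1=O)C(=O)O)C1CC1)F.[Cl-:4]`, the forecaster reasoned that C8 should be fairly electrophilic. In kind, the step is an attack of a neutral amine at a heteroaryl carbon that bears chlorine. Two bonds change: C8-N2 forms and C8-Cl4 breaks.

Let me give you the forecaster's thinking before any calculated number, so that you can follow it from the structures alone. The forecaster thought that C8 would be activated by lying between two ring nitrogens. It reasoned that the nitro group should withdraw further electron density. The forecaster judged the activation to be only moderate, because an imidazole would be a smaller and more electron-rich ring than a nitrated benzene or a pyrimidine.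

The forecaster reasoned that the main cost would be charge separation, since two neutral molecules would move towards an ammonium centre and a departing chloride. The ammonium hydrogen on N2 should lean towards the chloride and ease that separation. It expected the attractive contact between the partners to help the barrier as well. It also expected the barrier to pay for lost ring stabilisation and for the charge separation.

The forecaster pictured the amine substantially bonded at the transition state and the chloride partly expelled. It expected C8-N2 to be somewhat longer than a finished bond to a cationic ammonium nitrogen. It expected C8-Cl4 to be clearly stretched beyond its normal length as negative charge built on chlorine.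

Now let us go through the calculation, one item at a time. The neural network potential OrbMol v2 provided energies and structures. Gas-phase electronic energy is meant, counted from the isolated molecules, unless said otherwise.

Take the height of the step: it comes out as a 17.3 kcal/mol barrier. The blind guess of 27.0 kcal/mol for the barrier came out 9.7 kcal/mol too high. The barrier belongs to a single initial conformer.

Now for the two bonds and the two partners. GFN2-xTB gave both the charges and the Wiberg bond orders. Look at the charge on each partner: the substrate has taken up charge at the saddle point, and the pyrrolidine has given up charge at the saddle point.

Let us take the new bond, C8-N2, as our next item. For comparison, the computation finds a C8-N2 distance of 1.43 Å at the end of the path. Next comes a bond order of 0.53 for C8-N2 at the saddle, with C8-N2 measuring 1.77 Å in the transition state. The forecast of 1.70 Å for C8-N2 proved 0.07 Å too short.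

That leaves C8-Cl4, the bond that breaks. The computed structure shows C8-Cl4 at 1.71 Å at the reactant end. Beside it stand a bond order of 0.75 for C8-Cl4 at the transition state and C8-Cl4 measuring 1.93 Å at the saddle. The forecast of 2.15 Å for C8-Cl4 was 0.22 Å too long. The potential was fitted to ωB97M-V/def2-TZVPD. The energy of the saddle point was lowered by three tenths of a kcal/mol, a shift fitted to DFT on like steps.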